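The bonds that have to be made and broken are named by the labels in `O=[C:1]1[CH2:6][C@H:4](c2ccc(Br)cc2)[O:5]1>>O=[C:1]=[O:5].Brc1ccc([CH:4]=[CH2:6])cc1`: C6-C1 and C4-O5 are drawn single on the reactant side and are absent on the product side, while C6-C4 and O5-C1 are drawn single on the reactant side and double on the product side. As drawn, from left to right, this step is a loss of carbon dioxide from a beta-lactone ([2+2] cycloreversion to an alkene). The reactant is a four-membered lactone ring made of three carbons and one oxygen. Its carbonyl carbon C1 also carries an exocyclic oxygen. C6 is a methylene carbon. C4 bears one hydrogen and a phenyl ring with bromine in the para position, and it is the one stereocentre of the reactant. Two separate molecules stand on the product side. One is carbon dioxide, in which C1 is doubly bonded to O5 and to the oxygen of the former carbonyl group. The other is para-bromostyrene, whose vinyl group has C6 as its methylene end and C4 as the carbon that bears the hydrogen and the aryl ring; C4 is no stereocentre in this molecule. One set of geometries, optimised at B3LYP-D3(BJ)/def2-SVP, serves both levels; each reaction energy is taken between the separate, relaxed molecules of the two sides; the energies are electronic, in the gas phase. This step's reaction energy reads -15.2 kcal/mol at B3LYP/def2-SVP and -11.7 kcal/mol at B3LYP-D3(BJ)/def2-SVP; that is a shift of +3.5 kcal/mol. For this class (172 counted steps), the median shift is +4.2 kcal/mol, with eight of ten between +3.4 kcal/mol and +4.8 kcal/mol; this step is among those counted and lies inside that span. Given a further step of the class, the class's rule gives its reaction energy at B3LYP-D3(BJ)/def2-SVP as the one at B3LYP/def2-SVP plus 4.2 kcal/mol; the margin is 0.8 kcal/mol, that span's farthest reach from its median; the margin is on the shift between the two levels alone, not on how accurate either level is. On this step: -15.2 kcal/mol plus 4.2 kcal/mol gives -11.0 kcal/mol; the calculation at B3LYP-D3(BJ)/def2-SVP has -11.7 kcal/mol, a gap of 0.7 kcal/mol, inside the margin.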